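We start with nothing on the board but the drawn structures. The forecaster reasoned that the two hydrogens would have to reach each other across the carbon-oxygen edge with nothing to catalyse the meeting. It thought that a hydride-like hydrogen on carbon should meet a proton-like hydrogen on oxygen in a cramped ring of four atoms. The forecaster argued that the new bond between the hydrogens would overlap poorly with the two breaking bonds, and that the electron pair would have to travel a long way into the carbonyl. From this the forecaster expected one of the hardest closed-shell steps.

Next come the substituents. The forecaster judged that the dimethylamino group and the methyl group could do nothing direct for the developing carbonyl, since it pictured them as spectators on the neighbouring carbon. The forecaster assumed that the three-membered ring would resist a trigonal carbon, and that this should push the barrier somewhat above that of an open-chain secondary alcohol. The forecaster inferred that the same resistance would shift the transition state toward the product. For the geometry, it expected the bond from carbon to hydrogen to be stretched a long way and the distance between the two hydrogens to be close to that of a finished bond.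

Now we write the reaction on the board: `CN(C)C1(C)C[CH:3]1[OH:6]>>CN(C)C1(C)C[C:3]1=[O:6].[H][H]`. The alcohol `CN(C)C1(C)C[CH:3]1[OH:6]` carries H3 on C3 and H6 on O6. C3-H3 breaks, O6-H6 breaks, and H6-H3 forms. The ketone `CN(C)C1(C)C[C:3]1=[O:6]` and dihydrogen are what remains. At the transition state the reacting atoms H3, C3, O6 and H6 close a ring of four atoms.

We begin with the new bond. In the optimised saddle point we find H6-H3 measuring 0.99 Å at the transition state, and the end of its journey is H6-H3 measuring 0.76 Å at the product end of the path. The blind forecast of 0.96 Å for H6-H3 at the transition state is 0.03 Å shorter than the calculated value and counts as a hit.

We move to the bond at carbon. It starts with C3-H3 measuring 1.10 Å at the reactant end of the path, and the saddle point has C3-H3 measuring 1.46 Å at the transition state. On this distance, the forecast of 1.58 Å for C3-H3 is 0.12 Å longer than the calculated value and counts as a hit.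

The third bond of the ring is the one at oxygen, where the calculation finds O6-H6 measuring 0.97 Å at the reactant end of the path and then O6-H6 measuring 1.41 Å at the transition state. The motion across the saddle point has a single imaginary frequency of 2072i cm-1.

How high does all this lie? A word on bookkeeping: unless something else is named, an energy here is an electronic energy at B3LYP-D3(BJ)/def2-SVP in the gas phase, and a barrier is counted from the minimum at the reactant end of the path. The computed path shows a barrier in electronic energy above the minimum at the reactant end of the path at B3LYP-D3(BJ)/def2-SVP in the gas phase that comes to 92.5 kcal/mol. The blind forecast of 88.0 kcal/mol for the barrier in electronic energy above the minimum at the reactant end of the path at B3LYP-D3(BJ)/def2-SVP in the gas phase lies 4.5 kcal/mol under the calculated value.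

What is left is the question of where on the path the saddle point stands, and for that we count bond orders. Here the bond orders are of Wiberg's kind, in the IAO basis and the charges are IAO charges. Bond by bond, H6-H3 has made 28% of its change in bond order at the transition state, while C3-H3 has made 61% of its change in bond order. For the bond at oxygen, O6-H6 has made 81% of its change in bond order. Over the ring as a whole, on average the three forming and breaking bonds stand at 57% of their change in bond order. As to the position, the blind forecast that the transition state would be late does not hold: the saddle point is central.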